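On the carbonyl carbon of this molecule sit a methyl group and a silicon atom, and the silicon carries two hydrogens and a para-chlorophenyl ring: `C[C:6](=[O:1])[SiH2:3]c1ccc(Cl)cc1>>C[C:6][O:1][SiH2:3]c1ccc(Cl)cc1`. The step drawn here, read from left to right, is a 1,2-shift of silicon from carbon to oxygen in an acylsilane.

Three atoms take part, and the labels name them: C6 is the carbonyl carbon, O1 is its oxygen and Si3 is the silicon. In the reactant, C6 has three neighbours: the methyl carbon, O1 through a double bond, and Si3. O1 is bonded to C6 alone. Si3 has four neighbours: C6, the two hydrogens and one carbon of the ring. Neither side of the arrow carries a formal charge.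

The groups around these atoms stay where they are as drawn. The methyl group remains on C6, the two hydrogens and the ring remain on Si3, and the chlorine remains on the ring carbon para to the silicon. All the bonds of the ring are the same on both sides.

The changes lie among the three labelled atoms. The Si3-C6 bond breaks. The Si3-O1 bond forms. The C6-O1 bond drops to a single bond.

The product is `C[C:6][O:1][SiH2:3]c1ccc(Cl)cc1`, and its new feature is the link between oxygen and silicon. O1 now bears C6 and Si3, while C6 now bears the methyl group and O1 alone, through two single bonds as drawn.

Gas phase, electronic energies, barriers from the reactant at its lowest located minimum; the geometries come from B3LYP-D3(BJ)/def2-SVP. This step's barrier is 34.8 kcal/mol at B3LYP-D3(BJ)/def2-SVP and 31.2 kcal/mol at B3LYP-D3(BJ)/def2-TZVP: it moves by -3.6 kcal/mol. The 41 steps of its class computed alike show -3.6 kcal/mol in the median for that change, eight of ten between -3.9 kcal/mol and -3.2 kcal/mol: this step lies inside that span. For a next step of this class computed alike: add the class's median to the barrier at B3LYP-D3(BJ)/def2-SVP and allow for 0.4 kcal/mol: in eight of ten or more of these steps the sum lay that near the barrier at B3LYP-D3(BJ)/def2-TZVP. For this step the sum is 31.2 kcal/mol and the barrier at B3LYP-D3(BJ)/def2-TZVP 31.2 kcal/mol: 0.0 kcal/mol apart, within the allowance; without the median added the miss is 3.6 kcal/mol; this step is one of the 41 steps counted.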